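The bonds to be made and broken stand in the drawing `N#Cc1cccc(C[S:1][O:6][CH2:8][C:2]#[CH:9])c1>>N#Cc1cccc(C[S@@:1]([CH:9]=[C:2]=[CH2:8])=[O:6])c1`: C9-S1 forms and C8-O6 breaks. The step drawn here, read from left to right, is a [2,3]-sigmatropic rearrangement of a propargylic sulfenate to an allenyl sulfoxide. The chain of reacting atoms runs from S1 through O6, C8 and C2 to C9, the alkyne end, and at the transition state these atoms form a ring of five atoms. The ring with the cyano group stays attached to S1 through its methylene group.

The drawing shows more. C2-C8 rises to a double bond, O6-S1 rises to a double bond, and C9-C2 goes from a triple to a double bond.

What stands open? How high is the saddle point between these structures, from where is that height counted, what do other levels of theory make of the same geometries, does a surrounding continuum move it, and where does the step end?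

For the height, a convention comes first: energies are given in electronic energy at ωB97M-V/def2-TZVP//B3LYP-D3(BJ)/def2-SVP in the gas phase, unless something else is named, and a barrier is counted from the reactant at its lowest located minimum. On that footing, the step has a barrier of 24.7 kcal/mol in electronic energy above the reactant at its lowest located minimum at ωB97M-V/def2-TZVP//B3LYP-D3(BJ)/def2-SVP in the gas phase.

From where is this height counted? One molecule reacts here, so the question of a partner falls away. The reactant end of the path is a minimum of its own, and a count can start there too. From that start, the same saddle point has a barrier of 23.4 kcal/mol in electronic energy above the minimum at the reactant end of the path at ωB97M-V/def2-TZVP//B3LYP-D3(BJ)/def2-SVP in the gas phase.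

Now the level of theory, with the same structures kept: what does each level give? With the saddle point and the minima on both sides kept as optimised at B3LYP-D3(BJ)/def2-SVP, the barrier in electronic energy above the reactant at its lowest located minimum in the gas phase comes to 22.1 kcal/mol at B3LYP-D3(BJ)/def2-SVP, 20.5 kcal/mol at B3LYP-D3(BJ)/6-31G(d), 28.8 kcal/mol at M06-2X/6-311+G(d,p), 27.1 kcal/mol at ωB97X-D/6-311+G(d,p) and 24.7 kcal/mol at ωB97M-V/def2-TZVP.

How far does each stand from the geometry's own level? Set against B3LYP-D3(BJ)/def2-SVP, B3LYP-D3(BJ)/6-31G(d)//B3LYP-D3(BJ)/def2-SVP lowers the barrier, counted from the reactant at its lowest located minimum, by 1.6 kcal/mol, both in electronic energy in the gas phase. Next, set against B3LYP-D3(BJ)/def2-SVP, M06-2X/6-311+G(d,p)//B3LYP-D3(BJ)/def2-SVP raises the barrier, counted from the reactant at its lowest located minimum, by 6.7 kcal/mol, both in electronic energy in the gas phase. In the same way, set against B3LYP-D3(BJ)/def2-SVP, ωB97X-D/6-311+G(d,p)//B3LYP-D3(BJ)/def2-SVP raises the barrier, counted from the reactant at its lowest located minimum, by 5.0 kcal/mol, both in electronic energy in the gas phase.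

Does a surrounding continuum move the barrier? Going from the gas phase to a conductor-like polarizable continuum model of toluene at B3LYP-D3(BJ)/def2-SVP, in electronic energy, moves the barrier, counted from the reactant at its lowest located minimum, by 0.4 kcal/mol, which counts as about the same, and going from the gas phase to the SMD (solvation model based on density) continuum model of toluene at B3LYP-D3(BJ)/def2-SVP, in electronic energy, moves the barrier, counted from the reactant at its lowest located minimum, by 0.2 kcal/mol, which counts as about the same. For the other solvent, going from the gas phase to a conductor-like polarizable continuum model of acetonitrile at B3LYP-D3(BJ)/def2-SVP, in electronic energy, moves the barrier, counted from the reactant at its lowest located minimum, by 0.8 kcal/mol, which counts as about the same, and going from the gas phase to the SMD (solvation model based on density) continuum model of acetonitrile at B3LYP-D3(BJ)/def2-SVP, in electronic energy, moves the barrier, counted from the reactant at its lowest located minimum, by 0.7 kcal/mol, which counts as about the same.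

Where does the step lead? The drawn product is the allenyl sulfoxide `[CH2:8]=[C:2]=[CH:9][S@@:1](=[O:6])Cc1cccc(C#N)c1`, with C9 now bonded to S1 and the chain ending in the methylene carbon C8.

The path shows a reaction energy of 1.1 kcal/mol in electronic energy between the minima at the two ends of the path at B3LYP-D3(BJ)/def2-SVP in the gas phase.

The path ends with a reaction energy of -5.7 kcal/mol in electronic energy between the minima at the two ends of the path at ωB97M-V/def2-TZVP//B3LYP-D3(BJ)/def2-SVP in the gas phase.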